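`C[C:1](=O)[O:3][C:5](C)=[C:8](C)C`

A: Begin with the ring in which the bonds change: at the saddle point the reacting atoms C1, O3, C5 and C8 form a ring of four atoms. The starting structure is `C[C:1](=O)[O:3][C:5](C)=[C:8](C)C`, and the acetyl carbon C1 hangs on O3.
B: And O3 is bonded to C5, which is doubly bonded to C8. Where does the acetyl group end up?
A: On C8. C1-C8 forms, C1-O3 breaks. C5-O3 rises to a double bond and C5-C8 drops to a single bond. The result is `C[C:1](=O)[C:8](C)(C)[C:5](C)=[O:3]`, with two acetyl groups and two methyl groups on C8.
B: One bond made, one broken, all in the same step. How high is the saddle point, and how does the answer depend on the level at which one asks?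
A: A convention before any energy: what follows is electronic energy at B3LYP-D3(BJ)/def2-SVP in the gas phase wherever nothing else is named, with each barrier counted from the minimum at the reactant end of the path. All geometries come from that level, and every other level is a single point on them.
B: Then the geometry's own level to start with.
A: For the acyl shift the calculation finds a 43.8 kcal/mol barrier in electronic energy above the minimum at the reactant end of the path at B3LYP-D3(BJ)/def2-SVP in the gas phase. The two ends of the path are separated by a reaction energy in electronic energy between the minima at the two ends of the path at B3LYP-D3(BJ)/def2-SVP in the gas phase that comes to -3.2 kcal/mol.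
B: What does the dispersion term contribute to that number?
A: Leaving the term out yields a 44.8 kcal/mol barrier in electronic energy above the minimum at the reactant end of the path at B3LYP/def2-SVP//B3LYP-D3(BJ)/def2-SVP in the gas phase. In short, at B3LYP-D3(BJ)/def2-SVP, in electronic energy, the D3(BJ) dispersion term moves the barrier, counted from the minimum at the reactant end of the path, by 1.0 kcal/mol, which counts as about the same.
B: Now the two levels with the other basis set. What does each give?
A: One of them returns a 48.3 kcal/mol barrier in electronic energy above the minimum at the reactant end of the path at M06-2X/def2-TZVP//B3LYP-D3(BJ)/def2-SVP in the gas phase. As for the shift, set against B3LYP-D3(BJ)/def2-SVP, M06-2X/def2-TZVP//B3LYP-D3(BJ)/def2-SVP raises the barrier, counted from the minimum at the reactant end of the path, by 4.6 kcal/mol, both in electronic energy in the gas phase.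
B: And its reaction energy?
A: It has a reaction energy in electronic energy between the minima at the two ends of the path at M06-2X/def2-TZVP//B3LYP-D3(BJ)/def2-SVP in the gas phase that comes to -3.1 kcal/mol.
B: The remaining level?
A: There the saddle point stands as a 45.6 kcal/mol barrier in electronic energy above the minimum at the reactant end of the path at ωB97M-V/def2-TZVP//B3LYP-D3(BJ)/def2-SVP in the gas phase. For the ends of the path, the same level has a reaction energy in electronic energy between the minima at the two ends of the path at ωB97M-V/def2-TZVP//B3LYP-D3(BJ)/def2-SVP in the gas phase that comes to -5.1 kcal/mol.
B: And its shift?
A: Here, set against B3LYP-D3(BJ)/def2-SVP, ωB97M-V/def2-TZVP//B3LYP-D3(BJ)/def2-SVP raises the barrier, counted from the minimum at the reactant end of the path, by 1.9 kcal/mol, both in electronic energy in the gas phase.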